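The ethoxy member: `CCO[C:2]1=[CH:1][CH:4]=[CH:6][C:5](C)(C)[S:8]1>>CCO[C:2](/[CH:1]=[CH:4]\[CH:6]=[C:5](C)C)=[S:8]`

The 3-chlorophenyl member: `C[C:5]1(C)[CH:6]=[CH:4][CH:1]=[C:2](c2cccc(Cl)c2)[S:8]1>>C[C:5](C)=[CH:6]/[CH:4]=[CH:1]\[C:2](c1cccc(Cl)c1)=[S:8]`

Read from left to right, both reactions drawn here are of one class: each is a six-electron ring opening of a 2H-thiopyran, in which the bond from sulfur to the saturated ring carbon breaks, to an open-chain thiocarbonyl compound with a cis middle double bond.

What stays the same in both reactions is the skeleton. Each starting material is a six-membered ring of one sulfur and five carbons, holding two carbon-carbon double bonds. Reading round the ring, S8 is bonded to C2, then come C1, C4, C6 and C5, and C5 is joined to S8. The ring double bonds are C1-C2 and C4-C6. C5 is the saturated ring carbon and carries two methyl groups, while C1, C4 and C6 each carry one hydrogen.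

Both members break one bond and form none: S8-C5 breaks, and the ring opens. The double bonds then change places. S8-C2 rises to a double bond, as do C4-C1 and C5-C6, while C1-C2 and C6-C4 each drop to a single bond.

The one group that is changed sits on C2. In the ethoxy member it is bonded to C2 through its oxygen; in the 3-chlorophenyl member it is bonded to C2 through a ring carbon. C2 is bonded to S8, one end of the bond that breaks, so the group stands next to that bond, directly on a reacting atom.

The products are open chains, with S8 as a thiocarbonyl sulfur on C2 and the two methyl groups at the other end of the chain on C5. The ethoxy member's product keeps the ethoxy group on the thiocarbonyl carbon; the 3-chlorophenyl member's product is a thioketone bearing that aryl group.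

A gap is called only where it is larger than 1.0 kcal/mol; both kinds of energy rest on the geometries computed at B3LYP-D3(BJ)/def2-SVP, and the harmonic frequencies are computed there too; the numbers compared are barriers at B3LYP-D3(BJ)/def2-SVP in the gas phase; the zero of both barriers is the reactant at its lowest located minimum; the free energies are for 298.15 K, each molecule taken as an ideal gas at 1 atm.

In electronic energy the barrier is 16.4 kcal/mol for the ethoxy member and 23.7 kcal/mol for the 3-chlorophenyl member; the gap is 7.3 kcal/mol, and the lower barrier is the ethoxy member's.

In free energy the calculation gives 15.3 kcal/mol for the ethoxy member and 22.3 kcal/mol for the 3-chlorophenyl member; the gap is 7.0 kcal/mol, and the lower barrier is the ethoxy member's.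

The ethoxy member's barrier moves by -1.1 kcal/mol from electronic energy to free energy, the 3-chlorophenyl member's by -1.4 kcal/mol; the 3-chlorophenyl member's barrier less the ethoxy member's makes a gap of +7.3 kcal/mol before the change and of +7.0 kcal/mol after, a move of 0.3 kcal/mol.

Taking the counted pairs of the class together, 263 pairs of 242 reactions, the median size of a barrier's move is 1.6 kcal/mol, that of a gap's move 0.2 kcal/mol; 0.7 kcal/mol or less holds for eight of ten gaps; where the gap is called in electronic energy, in 160 pairs, the order holds in free energy in 150, turns in none and is too close to call in 10; this pair is among those counted.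

As for a further pair of this class, the estimate of the gap in free energy is the gap in electronic energy, to within 0.7 kcal/mol in eight cases of ten; a barrier by itself moves by 1.6 kcal/mol in the median, at least twice as far as a gap (0.2 kcal/mol); how true the harmonic treatment is lies outside these numbers.

The gap of this pair moves by 0.3 kcal/mol, which lies within the 0.7 kcal/mol of eight in ten; the ethoxy member has the lower barrier in electronic energy and in free energy alike: the order holds.

How often such an estimate holds was counted on some computed cases of the class; for further cases it may hold less often.

B3LYP-D3(BJ)/def2-SVP puts the electronic barriers too low: on the same geometries ωB97M-V/def2-TZVP gives 25.4 kcal/mol for the ethoxy member and 31.6 kcal/mol for the 3-chlorophenyl member.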